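Notes to self on one step. As drawn: `N(=C\c1cc(OC)c(O)cc1)/n1c[n:8]c2c(c1=O)cn[nH]2.[CH2:1](C=C)[Br:3]>>c12[nH]ncc1c(=O)n(c[n+:8]2[CH2:1]C=C)/N=C/c1ccc(c(OC)c1)O.[Br-:3]`. C1 is a methylene carbon with Br3 on one side and the vinyl group on the other. N8 is a ring nitrogen of the six-membered ring, and as drawn it bears neither hydrogen nor substituent. Its two neighbours are a ring carbon with one hydrogen and the carbon shared with the five-membered ring. The other nitrogen of the six-membered ring carries the imine arm with its aryl ring, and that aryl ring bears the hydroxy and methoxy groups. In the product N8 has a formal positive charge and bears the allyl group, and bromide stands alone as an anion. N8-C1 forms and C1-Br3 breaks. The drawing shows an SN2 attack on an alkyl halide by a pyridine-type ring nitrogen.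

What does "the barrier" of this step amount to? One saddle point can be quoted as several numbers, all correct. How far does the figure move when the kind of energy changes, and how far when the zero changes?

Convention for these notes: the scale is gas-phase electronic energy, from the isolated molecules, except where stated. The source of both energies and geometries is OrbMol v2 (a neural network potential). For this step the calculation yields a 31.2 kcal/mol barrier in electronic energy above the separated molecules. A single initial conformer stands behind the barrier.

Next, the kind of energy. Low modes after Grimme means that each vibration's entropy is placed between that of a harmonic oscillator and that of a free rotor, the softer vibrations closer to the rotor, while zero-point energy and enthalpy stay harmonic. Treated this way, the same saddle point carries a 45.0 kcal/mol barrier in free energy (1 atm, 298 K, Grimme's treatment of low modes) above the isolated molecules. Free energy in place of electronic energy lifts the barrier from the separate molecules by 13.8 kcal/mol.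

Now the zero of the count. Two partners offer two zeros: the molecules apart, or the pair they form. Back with the bare electronic figure, the saddle point also has a 34.4 kcal/mol barrier in electronic energy above the complex of both partners. Counting from the partners' complex instead of the separate molecules puts 3.2 kcal/mol on the electronic barrier. Changing the kind of energy once more gives a 36.0 kcal/mol barrier in free energy above the partners' complex. The potential imitates ωB97M-V with def2-TZVPD.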